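The difluoromethyl member, then the isopropyl member: `O=[c:3]1[o:6][n:5][c:1](-[c:8]2ccc(C(F)F)cc2)[o:7]1>>O=[C:3]=[O:6].FC(F)c1cc[c:8]([N:5]=[C:1]=[O:7])cc1` and `CC(C)c1cc[c:8](-[c:1]2[n:5][o:6][c:3](=O)[o:7]2)cc1>>CC(C)c1cc[c:8]([N:5]=[C:1]=[O:7])cc1.O=[C:3]=[O:6]`. The pair shown is made of two reactions of a single class: from left to right as drawn, a loss of carbon dioxide from a dioxazolone to an isocyanate (the Lossen type) each time.

Same in both members: one molecule on the left-hand side, two on the right-hand side, and the same labelled atoms. Left: a benzene ring whose C8 is bonded to C1 of a five-membered ring, read round as C1, N5, O6, C3, O7, with C3 also carrying a carbonyl oxygen. Right: carbon dioxide, built from C3, O6 and that carbonyl oxygen, plus an aryl isocyanate in which C8 holds N5, N5 holds C1, and C1 holds O7 at the end of the chain. The bond changes are identical for both members. C8-N5 forms, and it is the one new bond between atoms that were unbonded on the left. C8-C1 breaks, N5-O6 breaks, and C3-O7 breaks. The five-membered ring is open on the right. C1-O7 rises to a double bond, and O6-C3 rises to a double bond.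

The one changed group: the difluoromethyl member has a difluoromethyl group where the isopropyl member has an isopropyl group. It sits on the benzene carbon para to C8, on both sides of each reaction. That puts it neither on an atom whose bonds change nor next to one: it is further off, across the benzene ring from C8, which is bonded to C1 on the left and to N5 on the right.

For both members the reaction energy is taken between the separate, relaxed molecules of the two sides, right-hand side less left-hand side; what is compared throughout is the electronic reaction energy at B3LYP-D3(BJ)/def2-SVP; lower means further towards the negative; at 1.0 kcal/mol or less apart, two reaction energies are too close to call; reactants and products keep their gas-phase structures, and the solvent model is applied to these in a single-point calculation. In the gas phase, -41.7 kcal/mol is computed as the reaction energy of the difluoromethyl member, -40.3 kcal/mol as that of the isopropyl member; the difluoromethyl member's reaction energy is the lower of the two, by 1.4 kcal/mol. In a conductor-like polarizable continuum model of acetonitrile the reaction energy of the difluoromethyl member is -40.7 kcal/mol and that of the isopropyl member -39.2 kcal/mol: a difference of 1.5 kcal/mol, and the difluoromethyl member lies lower. Run the isopropyl member's reaction forwards and the difluoromethyl member's backwards, on paper: the energy of that exchange is the isopropyl member's reaction energy less the difluoromethyl member's. The shifts from the gas phase to the conductor-like model of acetonitrile are +1.0 kcal/mol (the difluoromethyl member) and +1.1 kcal/mol (the isopropyl member); the difference reads +1.4 kcal/mol in the gas phase and +1.5 kcal/mol in the conductor-like model of acetonitrile and so changes by 0.1 kcal/mol. For 269 pairs from 190 reactions of the class, one reaction energy shifts by 1.1 kcal/mol and a pair's difference by 0.2 kcal/mol (median sizes); in eight pairs out of ten the difference changes by 0.5 kcal/mol at most; ranking is possible in the gas phase for 104 pairs: in the conductor-like model of acetonitrile the ranking comes out the same in 96, opposite in none, too close to call in 8; that count includes this pair. Given a further pair from this class, the difference in the conductor-like model of acetonitrile can be put equal to the one in the gas phase, a rule that is off by 0.5 kcal/mol or less eight times out of ten; in 96 of the 104 ranked pairs the lower member stays the same; for a single reaction energy the median shift is 1.1 kcal/mol, two times the difference's 0.2 kcal/mol or more; whether the continuum model is right in itself, these counts do not say. Held against that rule, this pair's difference changes by 0.1 kcal/mol, within the rule's 0.5 kcal/mol; the ranking is the same both times: the difluoromethyl member lies lower in the gas phase and in the conductor-like model of acetonitrile.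

How often such an estimate holds was counted on some computed cases of the class; for further cases it may hold less often.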